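The bonds to be made and broken are read off `COC(=O)C[NH2+:5][BH3-:9].C[C:4](C(F)(F)F)=[O:1]>>COC(=O)C[NH:5][BH2:9].C[C@@H:4](C(F)(F)F)[OH:1]`: H5-O1 and H9-C4 form, H5-N5 and B9-H9 break. The step drawn here, read from left to right, is a transfer of two hydrogens from an amine borane to a carbonyl group.

The amine borane is `[BH3-:9][NH2+:5]CC(=O)OC`, a methyl ester. N5 in it carries a formal positive charge and four bonds: to B9, to H5, to a second hydrogen, and to the methylene carbon that links it to the ester group. B9 carries a formal negative charge and also four bonds: to N5, to H9 and to two further hydrogens. The carbonyl partner is the ketone `C[C:4](=[O:1])C(F)(F)F`. Its carbonyl carbon C4 bears a methyl group and a trifluoromethyl group, and its double bond goes to O1, which carries no hydrogen. The two hydrogens that travel start on neighbouring atoms of the amine borane: H5 passes from N5 to O1, and H9 passes from B9 to C4. C4-O1 drops to a single bond. The ester group, the methyl group and the trifluoromethyl group hold no bond that changes as drawn.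

The new alcohol `C[C@H:4]([OH:1])C(F)(F)F` has the former H9 on C4 and the former H5 on O1, and it is drawn with one configuration at C4, which now bears four different substituents. In `[BH2:9][NH:5]CC(=O)OC`, N5 bears one hydrogen and the methylene carbon besides B9, B9 bears two hydrogens besides N5, and neither atom carries a formal charge.

Counted from the complex of the two partners: electronic energies, gas phase, geometries from B3LYP-D3(BJ)/def2-SVP throughout. At B3LYP-D3(BJ)/def2-SVP the saddle point lies 4.6 kcal/mol below the separated molecules and above the complex to which they first bind, 12.1 kcal/mol below them: the barriers here count from that complex. Keep basis-set superposition in mind: with a double-zeta basis, partners that sit close use each other's basis functions, so the complex and the saddle point both come out a few kcal/mol too low relative to the separated molecules. The barrier of this step: 7.5 kcal/mol at B3LYP-D3(BJ)/def2-SVP; 11.5 kcal/mol at ωB97M-V/def2-TZVP; the move, +4.0 kcal/mol. Over 155 steps of the class, computed alike, that change has a median of +3.4 kcal/mol; its middle eight tenths run from +2.4 kcal/mol to +4.3 kcal/mol: this step lies inside that span. The barrier at B3LYP-D3(BJ)/def2-SVP with the class's median added came within 1.0 kcal/mol of the barrier at ωB97M-V/def2-TZVP in eight of ten or more of these steps: allow for as much on a next step of the class. This step's own sum, 10.9 kcal/mol, misses its barrier at ωB97M-V/def2-TZVP by 0.6 kcal/mol: within the allowance; without the median added the miss is 4.0 kcal/mol; this step is one of the 155 steps counted.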